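Exam question: follow the reaction `c1cc(C2CCCC2)[n:4][c:6]([N:1]=[N+:9]=[N-:7])c1>>c1cc(C2CCCC2)[n:4]2[n:7][n:9][n:1][c:6]2c1` along its computed path, from the reactant end to the product end, and state which bonds change, where the transition state lies and how high the barrier is.

Answer: one bond has to be made, N4-N7, and no bond has to be broken. Every other link between labelled atoms stands on both sides of the arrow, C6-N1 and N9-N7 among them. The drawn reactant has a six-membered ring holding a single nitrogen. That nitrogen is N4, and C6 is its neighbour in the ring. C6 carries the open chain N1, N9, N7, with a formal positive charge on N9 and a formal negative charge on N7. The ring carbon on the other side of N4 carries the cyclopentyl group, which holds none of the labelled atoms. The new bond joins N7, the free end of the chain, to N4. The product as drawn carries no formal charges and has a five-membered ring fused to the six-membered ring. That new ring is made up of N4, N7, N9, N1 and C6.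

As drawn, from left to right, this step is an azide-tetrazole ring closure.

The drawing leaves open how the energy runs between the two ends of the path. Barriers are counted from the minimum at the reactant end of the path; unless something else is named they are given in electronic energy, in the gas phase, at B3LYP-D3(BJ)/def2-SVP. By bond order is meant the Wiberg bond order in the IAO basis, by charge the IAO charge.

The bond to watch is N4-N7: at 2% of the stretch of the path in which the bonds change the electronic energy at B3LYP-D3(BJ)/def2-SVP in the gas phase is 13.6 kcal/mol above the minimum at the reactant end of the path, with N4-N7 at 2.46 Å (bond order 0.09). Does the path have a single stage or several? The path runs in one stage. Where does the transition state lie? The transition state lies at 47% of the stretch of the path in which the bonds change. Is that transition state early or late? Judged by how far the bond changes have come, the transition state is early. How high does it stand? The climb comes out as a barrier of 19.5 kcal/mol in electronic energy above the minimum at the reactant end of the path at B3LYP-D3(BJ)/def2-SVP in the gas phase. The other level gives a barrier of 19.0 kcal/mol in electronic energy above the minimum at the reactant end of the path at ωB97M-V/def2-TZVP//B3LYP-D3(BJ)/def2-SVP in the gas phase.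

At which point of the stretch does the new bond N4-N7 pass the middle of its change? N4-N7 reaches half of its change at 60% of the stretch of the path in which the bonds change.

Back to N4-N7 once more: at 98% of the stretch of the path in which the bonds change the electronic energy at B3LYP-D3(BJ)/def2-SVP in the gas phase is 4.2 kcal/mol above the minimum at the reactant end of the path, with N4-N7 at 1.44 Å (bond order 1.09). At 98% of that stretch the path is not yet at its end: the energy there lies 4.4 kcal/mol above the minimum at the product end of the path. The calculation gives a reaction energy in electronic energy between the minima at the two ends of the path at B3LYP-D3(BJ)/def2-SVP in the gas phase that comes to -0.2 kcal/mol.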